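Two bonds concern us on this board, in `FC(F)[C@H]1CC/[C:2](=[O+:6]/[O-:5])[CH2:8]C1>>FC(F)[C@H]1CC[C:2]([O:6][OH:5])=[CH:8]C1`: H8-O5 has to form and H8-C8 has to break. As drawn, from left to right, this step is a 1,4-shift of a hydrogen from the syn alkyl group of a carbonyl oxide to its end oxygen.

Let us read the frame around them. O6 sits on C2 and carries the formal positive charge, while O5 sits on O6 and carries the formal negative charge. C8 is joined directly to C2 and bears H8. The ring is six-membered as drawn. A difluoromethyl group stands on the ring carbon across from C2. In the drawn product O5 holds the former H8, C8-C2 rises to a double bond and C2-O6 drops to a single bond.

That leaves us several open questions. Where is H8 at the saddle point? Which of the two bonds to it has come further? Where between reactant and product does that saddle point lie?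

We begin with the distances. H8-C8 starts with an H8-C8 distance of 1.11 Å at the reactant end of the path, and the optimised saddle point has 1.40 Å for H8-O5 and 1.33 Å for H8-C8 at the transition state. The drawn product end holds an H8-O5 distance of 0.97 Å at the product end of the path.

To gauge progress, we note that bond orders are Wiberg bond orders in the IAO basis and charges are IAO charges, at B3LYP-D3(BJ)/def2-SVP. The saddle point carries a bond order of 0.52 for H8-C8 at the transition state and a bond order of 0.35 for H8-O5. H8-C8 has made 43% of its change in bond order, and H8-O5 has made 40% of its change in bond order. H8-C8 and H8-O5 are about equally far along at the transition state, and the calculation assigns a synchronicity of 0.95 at the transition state. On the carbon frame, we read a bond order of 1.31 for C8-C2 at the transition state and a bond order of 1.32 for C2-O6. The transition state is central, and the path runs in one stage.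

What charge does the travelling hydrogen carry, and what of its target? H8 has 0.15 e on H8 at the reactant end of the path, then 0.24 e on H8 at the transition state. O5 has -0.46 e on O5 at the reactant end of the path, then -0.40 e on O5 at the transition state.

Now, how high is the pass, and where does the step end? Here, unless something else is named, an energy here is a free energy (low modes after Grimme, 1 M) at ωB97M-V/def2-TZVP on geometries from B3LYP-D3(BJ)/def2-SVP in the gas phase and a barrier is counted from the minimum at the reactant end of the path. The calculation places this hydrogen shift at a 12.2 kcal/mol barrier in free energy (low modes after Grimme, 1 M) above the minimum at the reactant end of the path at ωB97M-V/def2-TZVP//B3LYP-D3(BJ)/def2-SVP in the gas phase. The path ends with a -21.8 kcal/mol reaction energy in free energy (low modes after Grimme, 1 M) between the minima at the two ends of the path at ωB97M-V/def2-TZVP//B3LYP-D3(BJ)/def2-SVP in the gas phase.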